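`O=C1CC[N+:6](=[CH2:2])[N-:7]1.N#CC[N:3]=[CH2:5]`

Take nothing on trust; begin with what the drawing shows. The first molecule is built on a five-membered ring with a carbonyl group in it. The ring nitrogen N7, formally negative, is bonded to the carbonyl carbon. Its neighbour N6, formally positive, carries the exocyclic methylene carbon C2 through a double bond, and two ring methylene groups lead from N6 back to the carbonyl carbon. The second molecule is an open-chain imine: C5 is a methylene end, double-bonded to N3, and N3 bears a cyanomethyl group, with the cyano group one carbon away from N3. Written out, the reaction is `O=C1CC[N+:6](=[CH2:2])[N-:7]1.N#CC[N:3]=[CH2:5]>>N#CC[N:3]1[N:7]2C(=O)CC[N:6]2[CH2:2][CH2:5]1`.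

As drawn, from left to right, this step is a 1,3-dipolar cycloaddition of an azomethine imine to an imine. This way round is computed here as a rival to the other one; whether partners of these two kinds take it in an experiment is not said here.

Read the two sides against each other. Two bonds form, C2-C5 and N7-N3. C2-N6 and C5-N3 are drawn double, and each drops to a single bond. N6-N7 is drawn single on both sides. On the right, N3 and N7 are joined, the cyanomethyl group is still on N3, and two rings share N6-N7. The path in question is the exo one.

Every claim from here on needs a number behind it. For those, what follows is electronic energy at B3LYP-D3(BJ)/def2-SVP in the gas phase wherever nothing else is named, with each barrier counted from the complex of the two partners. Here, bond orders are Wiberg bond orders in the IAO basis.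

What separates C2 from C5, and N7 from N3, near the start? 2% into the stretch of the path in which the bonds change, the electronic energy at B3LYP-D3(BJ)/def2-SVP in the gas phase stands at 4.1 kcal/mol above the complex of the two partners; C2-C5 is 2.65 Å long (bond order 0.07), N7-N3 is 2.59 Å long (0.04).

Where does the transition state lie? The transition state comes at 31% of the stretch of the path in which the bonds change. What do C2-C5 and N7-N3 look like at that spot? 31% into the stretch of the path in which the bonds change, the electronic energy at B3LYP-D3(BJ)/def2-SVP in the gas phase stands at 16.2 kcal/mol above the complex of the two partners; C2-C5 is 1.95 Å long (bond order 0.53), N7-N3 is 2.26 Å long (0.27). And how far have the bond changes come there? Judged by how far the bond changes have come at the transition state, 40% on average (under 40% early, over 60% late), the transition state is central; the per cent of the stretch says where it lies on the way, which is another measure.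

How high does that saddle point stand? The calculation finds a 16.2 kcal/mol barrier in electronic energy above the complex of the two partners at B3LYP-D3(BJ)/def2-SVP in the gas phase. Beside it stands a 19.6 kcal/mol barrier in electronic energy above the complex of the two partners at ωB97M-V/def2-TZVP//B3LYP-D3(BJ)/def2-SVP in the gas phase. Along the path the bonds change in one stage.

And beyond the transition state, what has become of C2-C5 and N7-N3? 50% into the stretch of the path in which the bonds change, the electronic energy at B3LYP-D3(BJ)/def2-SVP in the gas phase stands at 8.3 kcal/mol above the complex of the two partners; C2-C5 is 1.60 Å long (bond order 0.90), N7-N3 is 1.94 Å long (0.58).

Mind you, the point at 50% of that stretch is not the path's end: its energy stands 15.0 kcal/mol above the minimum at the product end of the path. The step has a reaction energy in electronic energy between the minima at the two ends of the path at B3LYP-D3(BJ)/def2-SVP in the gas phase that comes to -6.7 kcal/mol.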